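`C=[C:6]=[C:7](C)[C:1]1(O)N[C:9]1=C`

What would a reader think on seeing only the two structures? The forecaster thought of a ring expansion that should give up a great deal of energy. The forecaster reasoned that the barrier should come from cleaving a carbon-carbon single bond. It reasoned that the hydroxyl group on C1 and the ring nitrogen would ease that cleavage, and, mistakenly, that the exocyclic methylene on C9 would spread out whatever character develops there; C9 is vinylic, so that character sits in a σ orbital orthogonal to the π bond. The forecaster judged that the central allene carbon should take up the migrating carbon readily. From this the forecaster expected a barrier of middling height. It pictured a stretched breaking bond beside a long forming bond. The forecaster argued that the energy release would pull the saddle point toward the reactant side while the cleavage would push it toward the product side, and it concluded that the transition state would be central.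

What can be read off the drawings themselves? The reactant is `C=[C:6]=[C:7](C)[C:1]1(O)N[C:9]1=C`, and the product is `C=[c:6]1[c:7](C)[c:1](O)[nH][c:9]1=C`. In the reactant C1, the nitrogen and C9 make a ring of three atoms; C1 bears the hydroxyl group and is bonded to C7, which carries a methyl group and is doubly bonded to C6. Between reactant and product C1-C9 breaks and C9-C6 forms, so the product holds a ring of five atoms: C1, the nitrogen, C9, C6 and C7. The reacting atoms C1, C9, C6 and C7 form a ring of four at the transition state.

The first thing to know is where the two carbon-carbon distances stand at the saddle point. The calculation gives lengths of 1.81 Å for C1-C9 and 2.23 Å for C9-C6 at the transition state. A length alone does not say what share of a bond remains, and that calls for bond orders; by bond order is meant the Wiberg bond order in the IAO basis, by charge the IAO charge, at B3LYP-D3(BJ)/def2-SVP on the data set's geometries. The calculation finds a bond order of 0.50 for C1-C9 at the transition state and a bond order of 0.31 for C9-C6. On how far each has come: C1-C9 has made 48% of its change in bond order, and C9-C6 has made 29% of its change in bond order. What of the two neighbouring bonds in the ring of four? There the calculation gives a bond order of 1.63 for C7-C6 and a bond order of 1.15 for C1-C7. For the pair that forms and breaks, on average the two forming and breaking bonds stand at 39% of their change in bond order. Does charge gather on the carbons involved? The calculation shows C1 with a charge of 0.34 e, C9 with a charge of 0.03 e and C6 with a charge of 0.05 e.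

Only now does the height come into question, and before any energy its convention has to be known: energies are given in electronic energy at B3LYP-D3/TZVP in the gas phase, unless something else is named, and a barrier is counted from the reactant as the data set optimised it on its own. The RGD1 data set reports no path followed from this saddle point at a DFT level; it assigned the saddle point to this reaction with a trained classifier; the energies, at B3LYP-D3/TZVP, are the set's own, and the bond orders and charges are ours, at B3LYP-D3(BJ)/def2-SVP on the set's geometries. The data set lists this step in the opposite direction: the side told here as the reactant is the one that it lists as the product, and the barrier told here is counted from the data set's own energies of the saddle point and of that side. How high is the climb? The calculation gives a barrier in electronic energy at B3LYP-D3/TZVP in the gas phase (above the reactant as the data set optimised it on its own) that comes to 43.1 kcal/mol. What does the step as a whole yield? The calculation gives a reaction energy of -55.3 kcal/mol in electronic energy at B3LYP-D3/TZVP in the gas phase (between the molecules of the two sides, each as the data set optimised it on its own). For the way back the calculation gives a 98.5 kcal/mol reverse barrier in electronic energy at B3LYP-D3/TZVP in the gas phase (above the product as the data set optimised it on its own).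

What became of each item of the forecast? On the breaking bond: the blind forecast of 2.15 Å for C1-C9 at the transition state is 0.34 Å longer than the calculated value. On the forming bond: the forecast of 2.30 Å for C9-C6 is 0.07 Å longer than the calculated value and counts as a hit. On the place of the saddle point between the two sides: the blind forecast that the transition state would be central does not hold: this is an early transition state. On the height: the blind forecast of 31.0 kcal/mol for the barrier in electronic energy at B3LYP-D3/TZVP in the gas phase (above the reactant as the data set optimised it on its own) lies 12.1 kcal/mol under the calculated value.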